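Question: for the cycloaddition `[CH2:2]=[CH:1][CH:3]=[CH2:4].C[C:7]([N+](=O)[O-])=[CH2:8]>>C[C@:7]1([N+](=O)[O-])[CH2:4][CH:3]=[CH:1][CH2:2][CH2:8]1`, what could be foreseen from the structures alone about the barrier, the two forming bonds and the position of the transition state, and what does the calculation give on each point?

The forecaster could see the drawn structures, the list of bonds that change, the level and the medium. It could see no energy, no distance and no bond order of the calculation. To fix the names, partner A is `[CH2:2]=[CH:1][CH:3]=[CH2:4]`, which bears C1, C2, C3 and C4, and partner B is `[CH2:8]=[C:7](C)[N+](=O)[O-]`, which bears C7 and C8. As drawn, C2-C8 forms and C4-C7 forms, and a cyclohexene ring results. C7 bears a methyl group and a nitro group, whereas C8 is a plain methylene end.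

The forecaster reasoned that the nitro group would pull down the empty orbital of the alkene. It expected the filled orbital of the diene to be the one that counts. The forecaster concluded that the barrier should lie below that of the parent case with plain ethylene, and that it would still be that of an ordinary gas-phase cycloaddition in one step. On the bonds, the forecaster argued that the methylene end should carry the greater share of the empty orbital and should be easier to reach. It therefore expected the bond at that end to be the shorter one at the saddle point. The forecaster thought that the carbon with the two substituents would be harder to approach, so that its bond should stay long. On position, the forecaster judged that a lowered barrier and one bond still unmade should go with an early saddle point.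

Now the calculation, geometry to begin with. The reacting atoms form a ring of six atoms at the endo saddle point. The optimised structure has a C2-C8 distance of 2.10 Å at the transition state. On this distance, the forecast of 2.12 Å for C2-C8 came out 0.02 Å too long, which counts as a hit. The other contact shows a C4-C7 distance of 2.48 Å. The forecast of 2.62 Å for C4-C7 came out 0.14 Å too long, which counts as a hit.

How far have the bonds come? A convention is needed here: bond orders are Wiberg bond orders in the IAO basis and charges are IAO charges, at B3LYP-D3(BJ)/def2-SVP. By that count, C2-C8 has made 43% of its change in bond order at the transition state, and C4-C7 has made 23% of its change in bond order. Over both, the two forming bonds have made 33% of their change in bond order on average. Where the saddle point lies along the path is then the question, and the blind forecast that the transition state would be early holds: the saddle point is early.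

The orbitals and the flow of charge come next. For the frontier orbitals, the gap from the HOMO of partner A to the LUMO of partner B at B3LYP-D3(BJ)/def2-SVP, 4.0 eV, is smaller than the gap from the HOMO of partner B to the LUMO of partner A at B3LYP-D3(BJ)/def2-SVP, 7.1 eV. In the transfer of charge, partner A has given up 0.14 e of charge at the transition state.

The energy stands at the end. Its convention: energies are given in electronic energy at ωB97M-V/def2-TZVP//B3LYP-D3(BJ)/def2-SVP in the gas phase, unless something else is named, and a barrier is counted from the separated molecules. The product side lies at a -49.7 kcal/mol reaction energy in electronic energy between the separate, relaxed molecules of the two sides at ωB97M-V/def2-TZVP//B3LYP-D3(BJ)/def2-SVP in the gas phase. A split of the climb into its parts is available at the level of the geometry: the 17.4 kcal/mol of electronic energy to distort partner A, the 11.4 kcal/mol of electronic energy to distort partner B and the electronic interaction energy of -18.6 kcal/mol between them add up to the barrier of 10.2 kcal/mol in electronic energy above the separated molecules at B3LYP-D3(BJ)/def2-SVP in the gas phase. The single-point energy on that geometry yields a barrier of 17.3 kcal/mol in electronic energy above the separated molecules at ωB97M-V/def2-TZVP//B3LYP-D3(BJ)/def2-SVP in the gas phase. Against this number, the blind forecast of 17.0 kcal/mol for the barrier in electronic energy above the separated molecules at ωB97M-V/def2-TZVP//B3LYP-D3(BJ)/def2-SVP in the gas phase came out 0.3 kcal/mol too low, which counts as a hit.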